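`Fc1ccc([C:4]([CH2:8][CH2:6][CH:1]=[CH2:7])=[CH2:2])cc1`

Before any energy is quoted, what has to happen to the bonds? C7-C2 forms and C6-C8 breaks. Around them, C1-C6 rises to a double bond and C8-C4 rises to a double bond, while C7-C1 drops to a single bond and C4-C2 drops to a single bond. Written with its labels, the step is `Fc1ccc([C:4]([CH2:8][CH2:6][CH:1]=[CH2:7])=[CH2:2])cc1>>Fc1ccc([C:4](=[CH2:8])[CH2:2][CH2:7][CH:1]=[CH2:6])cc1`.

What does the drawn chain say about the partners? C4 carries the fluorophenyl ring and the terminal methylene C2. C4 is also bonded to the methylene group C8, C8 to the methylene group C6, and C6 to C1 of the vinyl group, whose end is C7. The two alkene ends C7 and C2 are the atoms that must meet. Stripped of its labels, the reactant is `C=CCCC(=C)c1ccc(F)cc1` and the product is `C=CCCC(=C)c1ccc(F)cc1`: the same molecule, with the carbon atoms in exchanged roles.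

What shape do the reacting atoms take at the saddle point? There C2, C4, C8, C6, C1 and C7 form a ring of six atoms, and its shape is a boat.

How high does this boat lie, and on what terms is the height counted? The convention comes first: the level is B3LYP-D3(BJ)/def2-SVP in the gas phase and the energies are given in electronic energy, unless something else is named; a barrier is counted from the reactant at its lowest located minimum. On the geometry's own terms the climb comes out as a barrier of 38.2 kcal/mol in electronic energy above the reactant at its lowest located minimum at B3LYP-D3(BJ)/def2-SVP in the gas phase. Is anything left between the two sides? The calculation finds a reaction energy of 0.0 kcal/mol in electronic energy between the separate, relaxed molecules of the two sides at B3LYP-D3(BJ)/def2-SVP in the gas phase.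

How does that height depend on the level named with it? The optimised saddle point and minima are kept, and each further level is a single point on them. The first thing to ask is what the dispersion term contributes. With the term removed, the result is a barrier of 40.8 kcal/mol in electronic energy above the reactant at its lowest located minimum at B3LYP/def2-SVP//B3LYP-D3(BJ)/def2-SVP in the gas phase. As for the term itself, at B3LYP-D3(BJ)/def2-SVP, in electronic energy, the D3(BJ) dispersion term lowers the barrier, counted from the reactant at its lowest located minimum, by 2.7 kcal/mol.

What does another basis set of like size give? The single points yield a barrier of 37.9 kcal/mol in electronic energy above the reactant at its lowest located minimum at B3LYP-D3(BJ)/6-31G(d)//B3LYP-D3(BJ)/def2-SVP in the gas phase. For the difference, set against B3LYP-D3(BJ)/def2-SVP, B3LYP-D3(BJ)/6-31G(d)//B3LYP-D3(BJ)/def2-SVP moves the barrier, counted from the reactant at its lowest located minimum, by 0.3 kcal/mol, which counts as about the same, both in electronic energy in the gas phase.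

And the triple-zeta basis set? Here the step has a barrier of 37.5 kcal/mol in electronic energy above the reactant at its lowest located minimum at B3LYP-D3(BJ)/def2-TZVP//B3LYP-D3(BJ)/def2-SVP in the gas phase. On the comparison, set against B3LYP-D3(BJ)/def2-SVP, B3LYP-D3(BJ)/def2-TZVP//B3LYP-D3(BJ)/def2-SVP moves the barrier, counted from the reactant at its lowest located minimum, by 0.6 kcal/mol, which counts as about the same, both in electronic energy in the gas phase.

What remains is the other hybrid with that same triple-zeta basis set. It assigns the step a barrier of 39.4 kcal/mol in electronic energy above the reactant at its lowest located minimum at PBE0-D3(BJ)/def2-TZVP//B3LYP-D3(BJ)/def2-SVP in the gas phase. Against the starting point, set against B3LYP-D3(BJ)/def2-SVP, PBE0-D3(BJ)/def2-TZVP//B3LYP-D3(BJ)/def2-SVP raises the barrier, counted from the reactant at its lowest located minimum, by 1.3 kcal/mol, both in electronic energy in the gas phase.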